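What the forecaster could see in this case was limited to the structures, the bonds that change, the names of the level and the medium, and the question asked; it could see no number from the calculation. The discussion therefore has to keep apart what a drawing can supply and what it cannot.

The step as drawn is `Fc1cccc([C@:7]23O[C@H:9]([CH:4]=[CH:5]2)[C:8](C(F)(F)F)=[C:3]3C(F)(F)F)c1>>Fc1cccc(-[c:7]2o[cH:9][cH:4][cH:5]2)c1.FC(F)(F)[C:8]#[C:3]C(F)(F)F`. As drawn, from left to right, this step is a retro-Diels-Alder loss of an alkyne from a 7-oxanorbornadiene to a furan.

In the reactant an oxygen atom bridges C7 and C9. C7 carries the fluorophenyl group, while C9 carries a hydrogen. Two other links run between these bridgehead carbons: C5 and C4, joined by a double bond, and C3 and C8, joined by a double bond with a trifluoromethyl group on each. Two bonds break, C7-C3 and C9-C8. On the product side, C3 and C8 leave as the alkyne with a triple bond between them, and C7, C5, C4, C9 and the oxygen remain as the furan ring, with the fluorophenyl group still on C7. The drawing settles which atoms end where. It does not settle how high the path climbs, how long the two breaking bonds are at the saddle point, or how far the step has come there.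

The forecaster reasoned that the cost of the step would lie in breaking two carbon-carbon bonds. It reasoned that a figure for the barrier should come from that cost. The forecaster thought the two breaking bonds would differ. It reasoned that stretching C7-C3 would build partial radical or cationic character at C7. It expected the aryl ring to delocalise that character and the adjacent ring oxygen to help. The forecaster therefore expected C7-C3 to be the longer bond at the saddle point and C9-C8 the shorter, and it guessed a length for each. It expected both bonds to be partially broken at that point. The forecaster concluded that the transition state would be central.

In the calculation, the path has a single stage, and its saddle point has a single imaginary frequency of 396i cm-1. How high does that saddle point stand? The level is ωB97M-V/def2-TZVP//B3LYP-D3(BJ)/def2-SVP in the gas phase and the energies are given in electronic energy, unless something else is named; a barrier is counted from the reactant at its lowest located minimum. With the saddle point and the minima on both sides kept as optimised at B3LYP-D3(BJ)/def2-SVP, the barrier in electronic energy above the reactant at its lowest located minimum in the gas phase comes to 28.6 kcal/mol at B3LYP-D3(BJ)/def2-SVP, 34.3 kcal/mol at PBE0-D3(BJ)/def2-SVP, 35.3 kcal/mol at ωB97X-D/6-311+G(d,p), 34.7 kcal/mol at ωB97X-D/def2-TZVP and 35.7 kcal/mol at ωB97M-V/def2-TZVP. The blind forecast of 32.0 kcal/mol for the barrier in electronic energy above the reactant at its lowest located minimum at ωB97M-V/def2-TZVP//B3LYP-D3(BJ)/def2-SVP in the gas phase was 3.7 kcal/mol too low.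

For the overall step the calculation gives a reaction energy of 23.6 kcal/mol in electronic energy between the separate, relaxed molecules of the two sides at ωB97M-V/def2-TZVP//B3LYP-D3(BJ)/def2-SVP in the gas phase. Going from the gas phase to the SMD (solvation model based on density) continuum model of acetonitrile at B3LYP-D3(BJ)/def2-SVP, in electronic energy, moves the barrier, counted from the reactant at its lowest located minimum, by 0.4 kcal/mol, which counts as about the same. Going from the gas phase to the SMD (solvation model based on density) continuum model of toluene at B3LYP-D3(BJ)/def2-SVP, in electronic energy, moves the barrier, counted from the reactant at its lowest located minimum, by 0.2 kcal/mol, which counts as about the same.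

Now the geometry of the two breaking bonds. Along the path the optimised structures have C7-C3 measuring 1.59 Å at the reactant end of the path and C7-C3 measuring 2.35 Å at the transition state. The forecast of 2.25 Å for C7-C3 was 0.10 Å too short, which counts as a hit.

The second breaking bond comes next, with C9-C8 measuring 1.56 Å at the reactant end of the path and C9-C8 measuring 2.02 Å at the transition state. The forecast of 2.10 Å for C9-C8 was 0.08 Å too long, which counts as a hit. Side by side, C7-C3 at the transition state, 2.35 Å, is longer than C9-C8, 2.02 Å.

The remaining question is how far the bonds have come at the saddle point. Bond orders are Wiberg bond orders in the IAO basis and charges are IAO charges, at B3LYP-D3(BJ)/def2-SVP. The two breaking bonds show a C7-C3 bond order of 0.27 at the transition state and a C9-C8 bond order of 0.44. The alkyne carbons show a C8-C3 bond order of 2.33. Within the emerging furan ring stand a C7-C5 bond order of 1.28, a C4-C9 bond order of 1.26 and a C5-C4 bond order of 1.56.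

The vibration across the saddle point offers another view of the same two bonds. C7-C3 makes up 26% of the stretching of the two breaking bonds in the imaginary mode, and C9-C8 makes up 74% of the stretching of the two breaking bonds in the imaginary mode. In terms of bond order, C7-C3 has made 71% of its change in bond order at the transition state, and C9-C8 has made 54% of its change in bond order. The two breaking bonds have made 62% of their change in bond order on average. The blind forecast that the transition state would be central does not hold: the saddle point is late.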